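Reading off `CC[N-:2]/[N+:8](C)=[N:5]/C.COC(=O)[CH:3]=[CH2:7]>>CC[N:2]1[N:8](C)[N:5](C)[CH2:7][C@H:3]1C(=O)OC`, for my own later use: an ethyl group sits on N2, which carries the formal negative charge; a methyl group sits on N8, the middle nitrogen, which carries the formal positive charge; and another methyl group sits on N5, which is double-bonded to N8. On the other partner, C3 carries the methoxycarbonyl group and one hydrogen, while C7 is the methylene end of the double bond to C3.

As drawn, from left to right, this step is a 1,3-dipolar cycloaddition of an azimine to an alkene.

The left side is two separate molecules: the open chain of three nitrogens, N2, N8 and N5, and the alkene bearing the ester group. The right side is one molecule, a five-membered ring made of those three nitrogens in a row plus C7 and C3. New on the product side are N5-C7 and N2-C3. No drawn bond is gone outright: N5-N8 drops to a single bond, and C7-C3 drops to a single bond. The product has no formal charges, and each of its three ring nitrogens has three single bonds. C3 is drawn there as a stereocentre, bonded to N2, C7, the ester carbon and its hydrogen.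

A reaction energy is the difference between the separate, relaxed molecules of the two sides; one set of geometries, optimised at B3LYP-D3(BJ)/def2-SVP, serves both levels; the comparison is of electronic energies in the gas phase.

The reaction energy of this step is -30.7 kcal/mol at M06-2X/def2-TZVP, -32.1 kcal/mol at ωB97M-V/def2-TZVP; the shift is -1.4 kcal/mol.

For this class (232 counted steps), the shift has a median of -2.1 kcal/mol, eight of ten from -2.6 kcal/mol to -1.2 kcal/mol; among those counted, this step lies inside that span.

As to a further step of the class, take 2.1 kcal/mol off the value at M06-2X/def2-TZVP, and the result estimates its reaction energy at ωB97M-V/def2-TZVP, give or take 0.9 kcal/mol (how far the span above reaches from its median); the margin is on the shift between the two levels alone, not on how accurate either level is.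

On this step: -30.7 kcal/mol less 2.1 kcal/mol gives -32.8 kcal/mol; the value computed at ωB97M-V/def2-TZVP is -32.1 kcal/mol; 0.7 kcal/mol apart, inside the margin.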